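`C[C:3]#[N+:8][CH2-:9].C[C:4]#[C:5]c1ccccc1Cl`

Two bonds have to be made here, C3-C5 and C9-C4, and the drawing shows none that has to be broken. On the board we have `C[C:3]#[N+:8][CH2-:9].C[C:4]#[C:5]c1ccccc1Cl>>C[C:3]1=[N:8][CH2:9][C:4](C)=[C:5]1c1ccccc1Cl`. The step drawn here, read from left to right, is a 1,3-dipolar cycloaddition of a nitrile ylide to an alkyne.

Let us read the left side slowly. In `C[C:3]#[N+:8][CH2-:9]` the carbon C3 carries a methyl group and a triple bond to N8, which bears the formal positive charge. N8 is joined to C9, a methylene end with the formal negative charge. C3, N8 and C9 are linked in a chain of three atoms, with C3 and C9 at its ends. In `C[C:4]#[C:5]c1ccccc1Cl` the triple bond runs between C4, which carries a methyl group, and C5, which carries a phenyl ring with chlorine on the ring carbon next to the point of attachment.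

Now the right side. The product holds a five-membered ring with one nitrogen in it. Going round that ring we read C3, N8, C9, C4 and C5. The two ends of the chain are now joined to the two carbons of the former triple bond, C3 to C5 and C9 to C4. C5-C4 and C3-N8 are each drawn as a triple bond on the left and as a double bond on the right. C3 keeps its methyl group, C4 keeps its own, and C5 keeps the chlorinated ring. The product is neutral as drawn, with no formal charge on N8 or C9.

Now we walk along the path from the left side of the drawing. Unless something else is named, an energy here is an electronic energy at B3LYP-D3(BJ)/def2-SVP in the gas phase, and a barrier is counted from the complex of the two partners. By bond order is meant the Wiberg bond order in the IAO basis, by charge the IAO charge.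

We look at the gap between C3 and C5 and the gap between C9 and C4. 3% into the stretch of the path in which the bonds change, the electronic energy at B3LYP-D3(BJ)/def2-SVP in the gas phase stands at 8.4 kcal/mol above the complex of the two partners; C3-C5 is 2.70 Å long (bond order 0.05), C9-C4 is 2.82 Å long (0.07).

Where does the transition state lie? The transition state lies at 27% of the stretch of the path in which the bonds change.

How high does it stand? The calculation gives an 11.2 kcal/mol barrier in electronic energy above the complex of the two partners at B3LYP-D3(BJ)/def2-SVP in the gas phase. Right beside it stands a 12.6 kcal/mol barrier in electronic energy above the complex of the two partners at ωB97M-V/def2-TZVP//B3LYP-D3(BJ)/def2-SVP in the gas phase.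

How far have the two forming bonds come at that saddle point? The two forming bonds have made 18% of their change in bond order at the transition state, on average: by that measure (under 40% early, over 60% late) it is early; where it lies on the way, in per cent of the stretch, is another measure.

We return to the same two pairs of atoms, C3 with C5 and C9 with C4. 51% into the stretch of the path in which the bonds change, the electronic energy at B3LYP-D3(BJ)/def2-SVP in the gas phase stands at 2.4 kcal/mol above the complex of the two partners; C3-C5 is 2.27 Å long (bond order 0.41), C9-C4 is 2.10 Å long (0.56).

At 51% of that stretch the path is not yet at its end: the energy there lies 86.2 kcal/mol above the minimum at the product end of the path. The step as a whole comes out with a -83.8 kcal/mol reaction energy in electronic energy between the minima at the two ends of the path at B3LYP-D3(BJ)/def2-SVP in the gas phase.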